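`CC(C)(C)[CH:9]=[C:6]=O.FC(F)(F)C=[C:5]=[O:2]`

A tert-butyl group sits on C9 of `CC(C)(C)[CH:9]=[C:6]=O`, and C9 is double-bonded to C6, the carbonyl carbon of this ketene. A trifluoromethyl group sits on the carbon next to C5 in `FC(F)(F)C=[C:5]=[O:2]`, where C5 is the carbonyl carbon and O2 is its oxygen.

What do these two ketenes become? The product side holds one molecule, `CC(C)(C)[C@H:9]1[C:6](=O)[O:2]/[C:5]1=C/C(F)(F)F`.

As drawn, from left to right, this step is a [2+2] cycloaddition of two ketenes to a 4-alkylidene beta-lactone (the diketene type).

Which bonds are new on the product side? Two bonds form. C9-C5 joins the carbon bearing the tert-butyl group to the carbonyl carbon of the trifluoromethyl ketene. C6-O2 joins the carbonyl carbon of the tert-butyl ketene to the oxygen of the trifluoromethyl ketene.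

What becomes of the double bonds drawn at these atoms? C9-C6 drops to a single bond. C5-O2 drops to a single bond as well.

What ring do the new bonds make? It has four atoms: three carbons and one oxygen.

What stands at the reacting atoms in the product? C9 is a stereocentre, drawn with one configuration. C5 is the ring carbon with the exocyclic double bond, and the trifluoromethyl group stands on the outer carbon of that bond. This double bond is drawn with one defined geometry.

The level is B3LYP-D3(BJ)/def2-SVP in the gas phase, for geometries and harmonic frequencies too; in this class two molecules become one; both reaction energies are differences between the separate, relaxed molecules of the two sides, product side less reactant side; free energies are for ideal gases at 298.15 K, each species at 1 atm. This step has an electronic reaction energy of -32.7 kcal/mol; in free energy it stands at -13.6 kcal/mol: a correction of +19.1 kcal/mol. Two molecules end as one, so free motion has turned into vibration: the entropy term alone comes to +15.7 kcal/mol; zero-point energy and thermal enthalpy make up the other +3.4 kcal/mol of the correction.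

For the 22,021 computed steps of whatever class in which two molecules become one, the largest with 28 non-hydrogen atoms, the median correction is +18.1 kcal/mol, four in five from +16.1 kcal/mol to +19.7 kcal/mol; a step of an unknown class can go by this: add 18.1 kcal/mol to its electronic reaction energy, give or take 2.0 kcal/mol. That margin comes from the classes counted, most of them cycloadditions, and does not hold for every class: many steps that join two molecules add only about 15 kcal/mol.

Set apart as this class, 134 counted steps show a median correction of +17.4 kcal/mol, with +16.9 kcal/mol to +18.1 kcal/mol for four in five; the step told here stands over that range. The reaction energy in free energy of a further step of this class is estimated by its electronic reaction energy plus 17.4 kcal/mol, the margin being 0.7 kcal/mol (how far that range reaches from its median); a margin here is on the correction alone, not on the reaction energy's own accuracy.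

The coarser rule, worked on this step, gives -14.6 kcal/mol where the calculation has -13.6 kcal/mol: 1.0 kcal/mol apart, inside the coarser rule's margin of 2.0 kcal/mol. By the class's rule the estimate is -32.7 kcal/mol plus 17.4 kcal/mol, or -15.3 kcal/mol: a gap of 1.7 kcal/mol to the computed -13.6 kcal/mol, outside that rule's margin of 0.7 kcal/mol; here the coarser rule comes nearer.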